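A: Take this step: `Clc1ccccc1[C:9]1=[CH:3][CH2:2][S:6][CH:1]=[CH:8]1>>Clc1ccccc1/[C:9]([CH:3]=[CH2:2])=[CH:8]/[CH:1]=[S:6]`. The forecaster thought of a pericyclic ring opening the moment it saw the two structures. The step drawn here, read from left to right, is a six-electron ring opening of a 2H-thiopyran, in which the bond from sulfur to the saturated ring carbon breaks, to an open-chain thiocarbonyl compound with a cis middle double bond.

B: What can be read off the drawing before anyone estimates anything?

A: The ring holds six atoms: C9, C3, C2, S6, C1 and C8. C2 is the saturated carbon, and S6 sits between C2 and C1. The chlorophenyl group stands on C9. One bond breaks, S6-C2. C3-C9 and C8-C1 each drop to a single bond; S6-C1, C2-C3 and C9-C8 each rise to a double bond.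

B: What did the forecaster make of the energetics?

A: It reasoned that the new carbon-sulfur double bond would be a weak pi bond with poor overlap. It judged that a six-membered ring with one saturated carbon would give back nothing on opening. The forecaster expected the product to lie well uphill, and it reasoned that the transition state should be pushed toward the product. The saddle point should be late, with a long and largely broken sulfur-carbon bond.

B: And what would fix the barrier?

A: The forecaster argued that the climb would be the price of stretching that bond with the new pi system only partly formed. It expected the chlorophenyl group to lower the barrier a little through conjugation, and it thought the ortho chlorine would limit that help with a twist. The forecaster guessed one figure for the barrier and one length for S6-C2.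

B: Now the calculation. What conventions apply?

A: Energies are given in enthalpy at ωB97M-V/def2-TZVP//B3LYP-D3(BJ)/def2-SVP in the gas phase and a barrier is counted from the minimum at the reactant end of the path, unless something else is named. By bond order is meant the Wiberg bond order in the IAO basis, by charge the IAO charge, at B3LYP-D3(BJ)/def2-SVP.

B: Start with the bond that breaks. How long is it?

A: The computed geometries have S6-C2 measuring 1.84 Å at the reactant end of the path, and then S6-C2 measuring 2.63 Å at the transition state. The forecast of 2.45 Å for S6-C2 is 0.18 Å shorter than the calculated value.

B: Do the two atoms that part change their charges?

A: The computed charges open with S6 with a charge of 0.18 e at the reactant end of the path and C2 with a charge of -0.32 e. Next come S6 with a charge of -0.03 e at the transition state and C2 with a charge of -0.21 e.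

B: How far along are the bonds at the saddle point?

A: The bond that breaks shows a bond order of 0.29 for S6-C2, and S6-C2 stands at 77% of its change in bond order. Bonds drawn double on the right of the reaction appear as a bond order of 1.60 for S6-C1, a bond order of 1.60 for C2-C3 and a bond order of 1.42 for C9-C8. Those drawn double on the left appear as a bond order of 1.27 for C3-C9 and a bond order of 1.34 for C8-C1. The blind forecast that the transition state would be late holds: the saddle point is late.

B: What does the step cost overall, and what does the path look like?

A: The path has a single stage. Across the step the calculation has a reaction energy that comes to 26.9 kcal/mol between the minima at the two ends of the path, in enthalpy at ωB97M-V/def2-TZVP//B3LYP-D3(BJ)/def2-SVP in the gas phase.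

B: And the climb?

A: Computed for the step is a barrier that comes to 30.2 kcal/mol above the minimum at the reactant end of the path, in enthalpy at ωB97M-V/def2-TZVP//B3LYP-D3(BJ)/def2-SVP in the gas phase. The blind forecast of 31.0 kcal/mol for the barrier in enthalpy above the minimum at the reactant end of the path at ωB97M-V/def2-TZVP//B3LYP-D3(BJ)/def2-SVP in the gas phase lies 0.8 kcal/mol over the calculated value and counts as a hit.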